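Notes for later. Reactant end of the path: two separate molecules on the page, and the whole step as drawn is `C=CC[N+:3](=[CH2:2])[O-:9].CC(C)O[CH:7]=[CH2:1]>>C=CC[N:3]1[CH2:2][C@@H:7](OC(C)C)[CH2:1][O:9]1`. As drawn, from left to right, this step is a 1,3-dipolar cycloaddition of a nitrone to an alkene.

Read the left-hand molecule atom by atom. N3 carries the positive charge and the allyl group; it is double-bonded to C2, a methylene end, and single-bonded to O9, which carries the negative charge. In the right-hand molecule C7 is double-bonded to C1. C7 bears the isopropoxy group through its oxygen, and C1 is a methylene end.

Now the right side of the drawing. C2 is joined to C7 and O9 is joined to C1, so a ring closes: N3, C2, C7, C1, O9, five-membered as drawn. The allyl group stays on N3 and the isopropoxy group stays on C7. The double bond of the allyl group is drawn alike on both sides. N3 ends neutral, with three single bonds: to C2, to O9 and to the allyl chain. The formal charges are gone, and C7 is a stereocentre in the drawn product.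

So the list for the drawing: C2-C7 forms and O9-C1 forms. C2-N3 drops to a single bond, and C7-C1 drops to a single bond. At the transition state the reacting atoms C2, N3, O9, C1 and C7 form a ring of five atoms, and the arrangement is exo, with isopropoxy as the reference group.

Conventions for these notes: the setting, unless another is named: electronic energy, B3LYP-D3(BJ)/def2-SVP, the gas phase, with a barrier measured from the complex of the two partners. Also, the charges are IAO charges and the bond orders are of Wiberg's kind, in the IAO basis.

The pair to watch is C2-C7 and O9-C1. 1% of the way along the stretch of the path in which the bonds change, the electronic energy at B3LYP-D3(BJ)/def2-SVP in the gas phase lies 5.9 kcal/mol above the complex of the two partners; C2-C7 measures 2.67 Å (bond order 0.05), O9-C1 measures 2.55 Å (0.05).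

Where does the transition state lie? The transition state comes at 50% of the stretch of the path in which the bonds change.

What do C2-C7 and O9-C1 measure there? 50% of the way along the stretch of the path in which the bonds change, the electronic energy at B3LYP-D3(BJ)/def2-SVP in the gas phase lies 19.7 kcal/mol above the complex of the two partners; C2-C7 measures 2.11 Å (bond order 0.44), O9-C1 measures 2.07 Å (0.39).

How high is the transition state? The calculation gives a barrier of 19.7 kcal/mol above the complex of the two partners, in electronic energy at B3LYP-D3(BJ)/def2-SVP in the gas phase. Beside that stands a barrier of 23.1 kcal/mol above the complex of the two partners, in electronic energy at ωB97M-V/def2-TZVP//B3LYP-D3(BJ)/def2-SVP in the gas phase.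

How far have the two forming bonds come at the transition state? The two forming bonds have made 43% of their change in bond order at the transition state, on average: by that measure (under 40% early, over 60% late) it is central; where it lies on the way, in per cent of the stretch, is another measure. The path runs in one stage.

Then C2-C7 and O9-C1 once more. 74% of the way along the stretch of the path in which the bonds change, the electronic energy at B3LYP-D3(BJ)/def2-SVP in the gas phase lies 9.6 kcal/mol above the complex of the two partners; C2-C7 measures 1.82 Å (bond order 0.77), O9-C1 measures 1.84 Å (0.70).

Note that at 74% of that stretch the path is not yet at its end: the energy there lies 29.0 kcal/mol above the minimum at the product end of the path. The calculation finds a reaction energy that comes to -19.4 kcal/mol between the minima at the two ends of the path, in electronic energy at B3LYP-D3(BJ)/def2-SVP in the gas phase.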